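`c1(-c2ccc(cc2)OC)n(c(c(Cl)n[c:7]1[Cl:5])=O)-c1ccccc1.C1CC[NH:2]C1`

Student: What has to happen when the pyrrolidine meets this chlorinated ring, and what does it cost?

Tutor: How high is the barrier to putting N2 on C7 while Cl5 leaves that carbon? Let us work toward that number from the structures. Here is the step as drawn: `c1(-c2ccc(cc2)OC)n(c(c(Cl)n[c:7]1[Cl:5])=O)-c1ccccc1.C1CC[NH:2]C1>>O(C)c1ccc(cc1)-c1n(-c2ccccc2)c(c(Cl)n[c:7]1[NH+:2]1CCCC1)=O.[Cl-:5]`. In kind, the step is an attack by a neutral amine on a heteroaryl carbon that bears chlorine.

Begin with the substrate. Its core is a six-membered ring holding two nitrogens and a carbonyl group. C7 is bonded to one ring nitrogen, to Cl5 and to a ring carbon that carries the methoxyphenyl group. The other ring nitrogen carries a phenyl group. A second chlorine sits on the ring carbon beside the carbonyl group, and it appears unchanged on both sides of the drawing. The pyrrolidine is a five-membered ring with one nitrogen, and that nitrogen bears a hydrogen.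

Only two bonds change: C7-N2 forms and C7-Cl5 breaks. In the product N2 keeps its hydrogen and has a positive formal charge, and Cl5 stands alone as chloride.

How long are these two bonds at the transition state? For comparison, the calculation places C7-Cl5 at 1.73 Å at the start of the path, and C7-N2 at 1.46 Å in the path's last minimum. The saddle point itself has 1.86 Å for C7-N2 and 1.94 Å for C7-Cl5 at the saddle point.

One word on terms: GFN2-xTB gave charges and Wiberg bond orders. What are the bond orders of the two changing bonds? The computed structure has a bond order of 0.46 for C7-N2 in the transition structure, beside a bond order of 0.75 for C7-Cl5.

Which partner gives up charge? In the computed structure, the pyrrolidine has given up charge at the transition state, and the substrate has taken up charge at the saddle point.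

Now we can answer your question about the cost. The measure is gas-phase electronic energy, from the complex of the two partners, except where stated. The source of the geometries and energies is a neural network potential, OrbMol v2. The two partners face a barrier of 39.6 kcal/mol. A single starting conformer lies behind the barrier.

And where does the step finish in energy? The products stand at a reaction energy of -11.5 kcal/mol from the first minimum to the last, where the products remain together as an ion pair. The potential imitates ωB97M-V/def2-TZVPD. The energy of the saddle point was lowered by three tenths of a kcal/mol, a correction fitted to DFT on similar steps.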